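Read the groups on the reacting atoms off the drawing: `COC/[C:9](=[CH:3]/[CH-:6][N+:2](C)=[CH2:7])[CH3:5]>>COC[C:9](/[CH:3]=[CH:6]\[N:2](C)[CH3:7])=[CH2:5]`. The step drawn here, read from left to right, is a [1,6] shift of hydrogen from a methyl group, cis to the dipole on the far carbon of the vinyl group, to the methylene end of a vinyl azomethine ylide, giving an N-methyl-1-aminodiene.

On the left, C5 is a methyl carbon on C9, and C9 also carries a methoxymethyl group, which stands trans to C6 across the C9-C3 double bond. C3 and C6 each carry one hydrogen. C6 bears the formal negative charge and is bonded to N2, which bears the formal positive charge. N2 carries a methyl group of its own and is double-bonded to C7, a methylene carbon with two hydrogens.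

On the right stands an open-chain diene with no formal charges. One new bond appears, H5-C7, and one is gone, H5-C5: H5 passes from C5 to C7. C7 is now a methyl carbon on N2, beside the one already there. C5-C9 rises to a double bond, and C5 becomes a methylene end with two hydrogens. C9-C3 drops to a single bond, C3-C6 rises to a double bond, and N2-C7 drops to a single bond. Across the C3-C6 double bond, C9 and N2 stand cis.

The two levels differ in how the energy is computed, not in the structures: the geometries are those of B3LYP-D3(BJ)/def2-SVP; a reaction energy is the difference between the reactant and the product, each at its lowest located minimum; the comparison is of electronic energies in the gas phase. For this step the calculation gives a reaction energy of -17.6 kcal/mol at B3LYP-D3(BJ)/def2-SVP and of -21.7 kcal/mol at ωB97M-V/def2-TZVP; the shift is -4.1 kcal/mol. For this class (127 counted steps), the median shift is -4.5 kcal/mol and eight of ten fall between -5.7 kcal/mol and -3.3 kcal/mol; this step is not among those counted; it lies inside that span. On a further step of the class, the reaction energy at ωB97M-V/def2-TZVP is estimated as the one at B3LYP-D3(BJ)/def2-SVP less 4.5 kcal/mol, give or take 1.2 kcal/mol, that span's farthest reach from its median; that margin is on the change of level alone. On this step: -17.6 kcal/mol less 4.5 kcal/mol gives -22.1 kcal/mol; the value computed at ωB97M-V/def2-TZVP is -21.7 kcal/mol; the two values lie 0.4 kcal/mol apart, inside the margin; taken over unchanged, the value at B3LYP-D3(BJ)/def2-SVP would lie 4.1 kcal/mol from the one at ωB97M-V/def2-TZVP.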